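Start with the two molecules as drawn: `c1coc(-[c:2]2nc[cH:4][n:5][n:9]2)n1.Clc1cccc([C:1]#[CH:6])c1>>Clc1cccc(-[c:1]2[cH:4]cn[c:2](-c3ncco3)[cH:6]2)c1.[N:9]#[N:5]`. Which groups sit on the reacting atoms? C2 belongs to a six-membered ring with three nitrogens, and it carries another ring, a five-membered one holding oxygen and nitrogen. C4, in the same six-membered ring, carries a hydrogen. N5 and N9 are bonded to each other, with N9 next to C2 and N5 next to C4. On the alkyne, C1 carries a benzene ring with a chlorine on it, and C6 carries a hydrogen.

What has to change? Compare the two sides and you see that C4-C1 and C2-C6 form, while C4-N5 and N9-C2 break. N5 and N9 leave as dinitrogen. The new ring has six members and one nitrogen.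

As drawn, from left to right, this step is a Diels-Alder reaction of a triazine or pyridazine with an alkyne in which dinitrogen leaves in the same kinetic step. From the saddle point the path followed at this level leads down to the aromatic ring and dinitrogen and passes the bicyclic adduct's geometry without stopping at a minimum.

The saddle point and the minima on both sides were optimised at B3LYP-D3(BJ)/def2-SVP, and every other level you meet here is a single point on those geometries. How high is this saddle point at each level? And how far does the number differ from one level to the next?

One convention before any energy: unless something else is named, barriers are counted from the separated molecules and given in electronic energy, in the gas phase, at B3LYP-D3(BJ)/def2-SVP. The calculation starts you off with a barrier of 20.1 kcal/mol above the separated molecules, in electronic energy at B3LYP-D3(BJ)/def2-SVP in the gas phase. Keep the geometries and change the basis set, and you get a barrier of 23.2 kcal/mol above the separated molecules, in electronic energy at B3LYP-D3(BJ)/def2-TZVP//B3LYP-D3(BJ)/def2-SVP in the gas phase. Now change the functional, and the same saddle point comes out with a barrier of 16.7 kcal/mol above the separated molecules, in electronic energy at PBE0-D3(BJ)/def2-SVP//B3LYP-D3(BJ)/def2-SVP in the gas phase. A further functional brings a barrier of 22.6 kcal/mol above the separated molecules, in electronic energy at ωB97X-D/def2-SVP//B3LYP-D3(BJ)/def2-SVP in the gas phase. That functional on yet another basis set brings a barrier of 23.7 kcal/mol above the separated molecules, in electronic energy at ωB97X-D/6-311+G(d,p)//B3LYP-D3(BJ)/def2-SVP in the gas phase.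

Now the whole reaction, from the two reactants to the new ring and dinitrogen. The calculation has a reaction energy of -102.9 kcal/mol between the separate, relaxed molecules of the two sides, in electronic energy at B3LYP-D3(BJ)/def2-SVP in the gas phase. With the change of basis set you have a reaction energy of -102.4 kcal/mol between the separate, relaxed molecules of the two sides, in electronic energy at B3LYP-D3(BJ)/def2-TZVP//B3LYP-D3(BJ)/def2-SVP in the gas phase. The next functional gives a reaction energy of -104.6 kcal/mol between the separate, relaxed molecules of the two sides, in electronic energy at PBE0-D3(BJ)/def2-SVP//B3LYP-D3(BJ)/def2-SVP in the gas phase. The last two levels give a reaction energy of -105.3 kcal/mol between the separate, relaxed molecules of the two sides, in electronic energy at ωB97X-D/def2-SVP//B3LYP-D3(BJ)/def2-SVP in the gas phase, and a reaction energy of -105.0 kcal/mol between the separate, relaxed molecules of the two sides, in electronic energy at ωB97X-D/6-311+G(d,p)//B3LYP-D3(BJ)/def2-SVP in the gas phase.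

So what separates each barrier from the one at the geometry's own level? Take the levels in the same order. For the change of basis set, from B3LYP-D3(BJ)/def2-SVP to B3LYP-D3(BJ)/def2-TZVP//B3LYP-D3(BJ)/def2-SVP the barrier, counted from the separated molecules, rises by 3.1 kcal/mol; both barriers are in electronic energy in the gas phase. For the change of functional, from B3LYP-D3(BJ)/def2-SVP to PBE0-D3(BJ)/def2-SVP//B3LYP-D3(BJ)/def2-SVP the barrier, counted from the separated molecules, falls by 3.4 kcal/mol; both barriers are in electronic energy in the gas phase. Next, from B3LYP-D3(BJ)/def2-SVP to ωB97X-D/def2-SVP//B3LYP-D3(BJ)/def2-SVP the barrier, counted from the separated molecules, rises by 2.5 kcal/mol; both barriers are in electronic energy in the gas phase. And for the last level, from B3LYP-D3(BJ)/def2-SVP to ωB97X-D/6-311+G(d,p)//B3LYP-D3(BJ)/def2-SVP the barrier, counted from the separated molecules, rises by 3.6 kcal/mol; both barriers are in electronic energy in the gas phase.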